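The question is this: how far along its path does the saddle point of the step below lie, and where does that place it among the steps of its class?

The path begins at its reactant end, before any bond has started to change, and the step is drawn as `C[Si](C)(C)C[C:3]1=[C:8](C)[C:2](=[O:9])[C:10](=[O:1])[O:5]1>>C[Si](C)(C)C[C:3]([C:8](C)=[C:2]=[O:9])=[O:5].[C-:10]#[O+:1]`. The step drawn here, read from left to right, is a loss of carbon monoxide from a furan-2,3-dione to an alpha-oxoketene.

The reactant `C[C:8]1=[C:3](C[Si](C)(C)C)[O:5][C:10](=[O:1])[C:2]1=[O:9]` is a five-membered ring of four carbons and one oxygen. Walking round it from the ring oxygen gives O5, C3, C8, C2, C10 and back to O5. C3 and C8 share the carbon-carbon double bond of the ring. C2 and C10 are two carbonyl carbons bonded to each other: C2 carries O9 as a ketone oxygen, while C10 carries O1 and is also bonded to O5, as in a ring ester. C3 bears O5 and, outside the ring, a trimethylsilylmethyl group, a methylene carbon joined to a silicon atom with three methyl groups. C8 bears a methyl group. C2 and C10 bear nothing beyond their oxygens and their ring neighbours.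

Two bonds break in this step, O5-C10 and C10-C2, and both end at C10. No bond forms as drawn, and none of the bonds to the methylene carbon, the silicon atom or the methyl group on C8 stands among those that change. C10 leaves the ring with O1 attached, and the pair departs as carbon monoxide, `[C-:10]#[O+:1]`, where C10-O1 is drawn as a triple bond in place of the double bond of the reactant. The remaining atoms stay in one open chain, `C[C:8](=[C:2]=[O:9])[C:3](=[O:5])C[Si](C)(C)C`. In that chain O5-C3 rises to a double bond, which gives a ketone at C3, and that carbon still carries the trimethylsilylmethyl group. C8-C3 drops to a single bond. C2-C8 rises to a double bond, and C2 ends up doubly bonded to both C8 and O9, the ketene unit of the product. C8, with its methyl group, stands between the ketone carbon C3 and the ketene carbon C2.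

How far have O5-C10 and C10-C2 come at the saddle point?

How far a bond has come means the share that it has made of its change in Wiberg bond order between the path's two ends; energies are electronic, at B3LYP-D3(BJ)/def2-SVP, in the gas phase, counted from the minimum at the reactant end of the path. 32.4 kcal/mol up to the saddle point, +21.9 kcal/mol from end to end of the path. At the saddle point O5-C10 measures 2.12 Å (bond order 0.22) and C10-C2 measures 2.18 Å (bond order 0.28). On the mean the two breaking bonds have come 73% of their way at the saddle point; the 158 steps of its class computed alike show a median of 69%, eight of ten between 65% and 74%: this step lies at the upper edge of that span, within a point of its end. Up to a reaction energy of +18.8 kcal/mol, their median, these steps make up the less uphill half, with saddle points at a median of 67%; the other half at 72%: in this class the bonds have come less far at the saddle points of the less uphill steps; this step is of the more uphill half. Taken class by class, 87 classes computed alike: the classes' saddle points lie at a median of 27% in the third with the most downhill median reaction energies (-107.9 kcal/mol to -31.5 kcal/mol), 39% in the middle third, 51% in the third at the uphill end (-9.5 kcal/mol to +39.7 kcal/mol); this step's class, at +18.8 kcal/mol, belongs to the last third; for related steps textbooks know this direction, the more downhill the earlier the saddle point, as the Hammond postulate. In 78 of every 100 steps of this step's class the bond that stands in O5-C10's place is further along at the saddle point than the one in C10-C2's, in 0 the other way round; in 22 the two are level or no call can be made; for this step no call can be made. In this step's class the bonds have come within 5 points of the class's median in eight of ten or more of the steps: so much to allow for on a next step of the class; less far the less uphill that next step is.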